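The bonds to be made and broken are read from the labelled atoms of `COC(OC)[C:9]#[N+:1][N-:6][C:8](C)=[O:4]>>COC(OC)[c:9]1[n:1][n:6][c:8](C)[o:4]1`. As drawn, from left to right, this step is a ring closure of an N-acyl nitrile imine to a 1,3,4-oxadiazole. The reactant is an open chain with a pair of formal charges at its centre: N1 carries the positive charge, N6 the negative one, and the two atoms are bonded to each other. C9 is the carbon end of this unit. It is joined to N1 by a triple bond and bears one other substituent, a dimethoxymethyl group, which is a carbon with two methoxy groups and one hydrogen. N6 is joined by a single bond to C8, the carbonyl carbon of an acetyl group: C8 bears a methyl group and a double bond to O4. The two ends of the reacting chain are C9 and O4. C9-O4 forms, and it is the one new bond of the step; no bond breaks, and reactant and product hold the same atoms. Three bonds already present change their order. C8-O4 drops to a single bond. N6-C8 rises to a double bond. C9-N1 drops from the triple bond of the reactant to a double bond, with the product's ring written in alternating single and double bonds. No bond of the dimethoxymethyl group or of the methyl group stands among those that change. The product is neutral, with no formal charge left on N1 or N6, and it holds a five-membered ring of O4, C9, N1, N6 and C8, closed by the new bond. C9 now bears O4, N1 and the dimethoxymethyl group; C8 bears O4, N6 and the methyl group. On geometries from B3LYP-D3(BJ)/def2-SVP throughout: electronic energies in the gas phase, with barriers from the reactant at its lowest located minimum. -0.5 kcal/mol: by so much this step's barrier moves from B3LYP-D3(BJ)/def2-SVP, 7.1 kcal/mol, to B3LYP-D3(BJ)/def2-TZVP, 6.6 kcal/mol. Over 97 steps of the class, computed alike, that change has a median of -0.2 kcal/mol; its middle eight tenths run from -0.9 kcal/mol to -0.1 kcal/mol: this step lies inside that span. Between B3LYP-D3(BJ)/def2-SVP and B3LYP-D3(BJ)/def2-TZVP the class's median move is small, -0.2 kcal/mol: on a next step of this class computed alike it is the allowance that counts: 0.7 kcal/mol around the barrier at B3LYP-D3(BJ)/def2-SVP with the median added, as in eight of ten or more of these steps. This step's own sum, 6.9 kcal/mol, misses its barrier at B3LYP-D3(BJ)/def2-TZVP by 0.3 kcal/mol: within the allowance; without the median added the miss is 0.5 kcal/mol; this step is one of the 97 steps counted.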